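Ethyl member: `CC/[N:5]=[C:4](C)/[CH:3]=[C:6](/C)[O:9][C:7](C)=O>>CC[N:5](/[C:4](C)=[CH:3]\[C:6](C)=[O:9])[C:7](C)=O`. Trifluoromethyl member: `C[C:7](=O)[O:9]/[C:6](C)=[CH:3]\[C:4](C)=[N:5]\C(F)(F)F>>C[C:7](=O)[N:5](C(F)(F)F)/[C:4](C)=[CH:3]\[C:6](C)=[O:9]`. The pair shown is made of two reactions of a single class: from left to right as drawn, a 1,5-shift of an acyl group from oxygen to nitrogen each time.

One swap between the two, and it is on N5: an ethyl group in the ethyl member, a trifluoromethyl group in the trifluoromethyl member. Notes on the left-hand side of each: an open chain with N5 double-bonded to C4, C4 joined to C3, C3 double-bonded to C6, and O9 on C6. O9 carries the acetyl group, whose carbonyl carbon is C7. Right-hand side of each: the acetyl group stands on N5, and O9 is the ketone oxygen at C6. Bond changes, told once for both members: N5-C7 forms and O9-C7 breaks. N5-C4 drops to a single bond, C3-C6 drops to a single bond, C4-C3 rises to a double bond, and C6-O9 rises to a double bond. The varied group stands directly on N5 on both sides, on an atom whose bonds change. Its neighbours on N5 are C4 on the left, C4 and C7 on the right. The three fluorines stand on the carbon attached to N5, as does the terminal methyl carbon of the ethyl group.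

What is compared throughout is the electronic reaction energy at B3LYP-D3(BJ)/def2-SVP; right-hand side less left-hand side, taken between the reactant and the product, each at its lowest located minimum: that is either member's reaction energy; the four numbers rest on the structures optimised in the gas phase; reaction energies are ranked with their signs, the more negative being the lower, and not ranked at 1.0 kcal/mol or less apart. In the gas phase the ethyl member shows a reaction energy of -11.5 kcal/mol, the trifluoromethyl member one of -2.8 kcal/mol: a difference of 8.7 kcal/mol, and the ethyl member lies lower. In a conductor-like polarizable continuum model of toluene, -12.7 kcal/mol is computed as the reaction energy of the ethyl member, -3.1 kcal/mol as that of the trifluoromethyl member; the two differ by 9.6 kcal/mol, with the ethyl member the lower. Run the trifluoromethyl member's reaction forwards and the ethyl member's backwards, on paper: the energy of that exchange is the trifluoromethyl member's reaction energy less the ethyl member's. The step from the gas phase to the conductor-like model of toluene changes the reaction energy of the ethyl member by -1.2 kcal/mol and that of the trifluoromethyl member by -0.3 kcal/mol; the difference was +8.7 kcal/mol and becomes +9.6 kcal/mol: a change of 0.9 kcal/mol. For 168 pairs from 147 reactions of the class, 0.6 kcal/mol is the median size of a difference's change, 1.0 kcal/mol that of a reaction energy's shift; in eight pairs out of ten the change is 1.2 kcal/mol or less; 107 pairs can be ranked in the gas phase, and in the conductor-like model of toluene the ranking is unchanged in 95, reversed in none and lost, as too close, in 12; this pair is part of that count. For a pair of the class that was not counted, estimate the difference in the conductor-like model of toluene by the one in the gas phase; eight times out of ten the two lie within 1.2 kcal/mol; in 95 of the 107 ranked pairs the lower member stays the same; for a single reaction energy the median shift is 1.0 kcal/mol, above the difference's 0.6 kcal/mol yet under two times that; whether the continuum model is right in itself, these counts do not say. Held against that rule, this pair's difference changes by 0.9 kcal/mol, within the rule's 1.2 kcal/mol; in the gas phase as in the conductor-like model of toluene, the lower reaction energy belongs to the ethyl member.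

How often such an estimate holds was counted on some computed cases of the class; for further cases it may hold less often.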